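Exam question: trace the reaction `CC(C)(C)[C:5]#[N+:3][N-:1]C.O=C[CH:8]=[CH2:9]>>CC(C)(C)[C:5]1=[N:3][N:1](C)[CH2:9][C@@H:8]1C=O` along its path, from the reactant end to the product end, and state where the transition state lies and how high the barrier is.

The ring in which the bonds change has five atoms: C5, N3 and N1 come from `CC(C)(C)[C:5]#[N+:3][N-:1]C`, C8 and C9 from `O=C[CH:8]=[CH2:9]`. In the nitrile imine a chain of three atoms runs from C5 through N3 to N1. C5 carries the tert-butyl group and is triple-bonded to N3; N3 bears a formal positive charge, and N1 bears a formal negative charge and the methyl group. In the alkene C8 and C9 are joined by a double bond; C8 carries the aldehyde group, and C9 is a methylene end. Two bonds form, C5-C8 and N1-C9, and these close the ring. C8-C9 drops to a single bond. C5-N3 is drawn as a triple bond on the left and as a double bond in the ring. On the right the formal charges on N3 and N1 are gone, N1 is bonded to C9, and C8 is bonded to C5, C9 and the aldehyde carbon. The tert-butyl group, the methyl group and the aldehyde oxygen all stand outside the ring.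

The step drawn here, read from left to right, is a 1,3-dipolar cycloaddition of a nitrile imine to an alkene. The path runs in one stage.

Two conventions come next. Barriers are counted from the complex of the two partners; unless something else is named they are given in electronic energy, in the gas phase, at B3LYP-D3(BJ)/def2-SVP. Bond orders are Wiberg bond orders in the IAO basis.

The atoms to watch along the path are the two pairs that the new bonds join, C5 with C8 and N1 with C9. 1% of the way along the stretch of the path in which the bonds change the electronic energy at B3LYP-D3(BJ)/def2-SVP in the gas phase lies 1.2 kcal/mol above the complex of the two partners; C5-C8 measures 2.77 Å (bond order 0.06), N1-C9 measures 2.54 Å (0.12).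

Where on the path does the transition state lie? The transition state comes at 31% of the stretch of the path in which the bonds change. How high does it stand? The calculation gives a barrier above the complex of the two partners, in electronic energy at B3LYP-D3(BJ)/def2-SVP in the gas phase that comes to 3.1 kcal/mol. Beside that figure stands a barrier above the complex of the two partners, in electronic energy at ωB97M-V/def2-TZVP//B3LYP-D3(BJ)/def2-SVP in the gas phase that comes to 4.6 kcal/mol. How far have the two forming bonds come at that point? The two forming bonds have made 21% of their change in bond order at the transition state, on average: by that measure (under 40% early, over 60% late) it is early; where it lies on the way, in per cent of the stretch, is another measure.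

The same two pairs, C5 with C8 and N1 with C9, are the ones to read once more. 96% of the way along the stretch of the path in which the bonds change the electronic energy at B3LYP-D3(BJ)/def2-SVP in the gas phase lies 38.8 kcal/mol below the complex of the two partners; C5-C8 measures 1.75 Å (bond order 0.85), N1-C9 measures 1.52 Å (0.94). At 96% of that stretch the path is not yet at its end: the energy there lies 13.9 kcal/mol above the minimum at the product end of the path. The step as a whole comes out with a reaction energy between the minima at the two ends of the path, in electronic energy at B3LYP-D3(BJ)/def2-SVP in the gas phase that comes to -52.7 kcal/mol.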